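Take the reaction as drawn, `CC(=O)c1cccc([C:3](=[O:6])[CH2:2][C:4](=[O:5])[O-:7])c1>>CC(=O)c1cccc([C:3]([O-:6])=[CH2:2])c1.[C:4](=[O:5])=[O:7]`, and name what has to change: the C4-C2 bond breaks, and no new bond forms. Which atoms leave? C4 departs with O5 and O7 and appears on the right as carbon dioxide, while C2 stays attached to C3, which still carries O6. What else differs between the two sides? Compare them and you will see that C2-C3 rises to a double bond, C3-O6 drops to a single bond, and O7-C4 rises to a double bond. The formal negative charge stands on O7 at the left and on O6 at the right. The acetyl group on the ring is drawn alike on both sides, and you can leave it aside for now.

As drawn, from left to right, this step is a loss of carbon dioxide from a beta-keto carboxylate.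

You have the structures, and now you can ask what is open. How high is the saddle point above the reactant? Is that one number, or does it move with the method used for the energy? And what does the surrounding medium do to it?

A barrier tells you nothing until you say how it is counted, so let us fix that now. For this lecture, unless something else is named, barriers are counted from the reactant at its lowest located minimum and given in electronic energy, in a conductor-like polarizable continuum model of water, at ωB97M-V/def2-TZVP//B3LYP-D3(BJ)/ma-def2-SVP (with p functions on hydrogen); the geometries were optimised in that medium too. With that settled, the calculation puts the step at a barrier of 23.7 kcal/mol at ωB97M-V/def2-TZVP//B3LYP-D3(BJ)/ma-def2-SVP (with p functions on hydrogen) in a conductor-like polarizable continuum model of water, in electronic energy, above the reactant at its lowest located minimum.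

What about the level of theory? Put the values next to each other: one set of structures, the saddle point and the minima on both sides as optimised at B3LYP-D3(BJ)/ma-def2-SVP (with p functions on hydrogen), gives a barrier in electronic energy above the reactant at its lowest located minimum in a conductor-like polarizable continuum model of water of 23.9 kcal/mol at B3LYP-D3(BJ)/ma-def2-SVP (with p functions on hydrogen), 19.5 kcal/mol at B3LYP-D3(BJ)/def2-TZVP, 23.0 kcal/mol at M06-2X/def2-TZVP, 23.3 kcal/mol at ωB97X-D/def2-TZVP and 23.7 kcal/mol at ωB97M-V/def2-TZVP.

Now the medium. You can look at three comparisons, each from the same starting point. Take the first one: going from the gas phase to a conductor-like polarizable continuum model of dichloromethane at B3LYP-D3(BJ)/ma-def2-SVP (with p functions on hydrogen), both on the geometries optimised in a conductor-like polarizable continuum model of water, in electronic energy, raises the barrier, counted from the reactant at its lowest located minimum, by 6.8 kcal/mol. Next, going from the gas phase to a conductor-like polarizable continuum model of acetonitrile at B3LYP-D3(BJ)/ma-def2-SVP (with p functions on hydrogen), both on the geometries optimised in a conductor-like polarizable continuum model of water, in electronic energy, raises the barrier, counted from the reactant at its lowest located minimum, by 7.3 kcal/mol. And for the third, going from the gas phase to a conductor-like polarizable continuum model of water at B3LYP-D3(BJ)/ma-def2-SVP (with p functions on hydrogen), both on the geometries optimised in a conductor-like polarizable continuum model of water, in electronic energy, raises the barrier, counted from the reactant at its lowest located minimum, by 7.4 kcal/mol.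

Where does the step lead? You arrive at the right-hand side of the drawing, and two numbers describe that end. The step shows a reaction energy of 21.9 kcal/mol at B3LYP-D3(BJ)/ma-def2-SVP (with p functions on hydrogen) in a conductor-like polarizable continuum model of water, in electronic energy, between the minima at the two ends of the path. The step shows a reaction energy of 19.8 kcal/mol at ωB97M-V/def2-TZVP//B3LYP-D3(BJ)/ma-def2-SVP (with p functions on hydrogen) in a conductor-like polarizable continuum model of water, in electronic energy, between the minima at the two ends of the path.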